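I start with the bonds, and here is the step as drawn: `Cl[C:5]1=[CH:7]C[CH:4]=[CH:2]1.CCC[CH:6]=[O:9]>>CCC[C@@H:6]1[C@@H:4]2C[C@@H:7]([C:5](Cl)=[CH:2]2)[O:9]1`. C4-C6 forms. C7-O9 forms. Those are the two new bonds, read straight off the labels. C6-O9 drops to a single bond. C4-C2 drops to a single bond. C5-C7 drops to a single bond. C2-C5 rises to a double bond. C4 and C7 are the two ends of the diene, and C6 and O9 are the two ends of the carbon-oxygen double bond. So C6 and O9 bridge C4 and C7. The chlorine stays on C5, and the propyl chain stays on C6. The methylene group between C4 and C7 takes no part in the drawn changes.

The step drawn here, read from left to right, is a hetero-Diels-Alder reaction of a diene with a heterodienophile.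

The reacting atoms form a ring of six atoms at the transition state, and its shape is exo, with the propyl group as reference.

Now I want the height of that saddle point. Three questions stand open. From which zero do I count it? What do other levels give on the same geometries? What does a continuum solvent do to it?

My convention comes now: energies are given in electronic energy at ωB97M-V/def2-TZVP//B3LYP-D3(BJ)/def2-SVP in the gas phase and a barrier is counted from the separated molecules, unless something else is named. The calculation gives a barrier that comes to 24.2 kcal/mol above the separated molecules, in electronic energy at ωB97M-V/def2-TZVP//B3LYP-D3(BJ)/def2-SVP in the gas phase.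

I move the zero to the complex of the two partners. The computed path has a barrier that comes to 28.7 kcal/mol above the complex of the two partners, in electronic energy at ωB97M-V/def2-TZVP//B3LYP-D3(BJ)/def2-SVP in the gas phase. Now the gap between the two zeros. Counted from the complex of the two partners the barrier in electronic energy at B3LYP-D3(BJ)/def2-SVP in the gas phase is 6.6 kcal/mol higher than counted from the separated molecules. One caution: in a basis of this size each partner borrows the other's basis functions once the two are close, which lowers the complex and the transition state by a few kcal/mol against the separated molecules (basis-set superposition).

I keep the geometries and change the level. In the calculation, the barrier in electronic energy above the separated molecules in the gas phase, always with the saddle point and the minima on both sides as optimised at B3LYP-D3(BJ)/def2-SVP, comes to 20.5 kcal/mol at B3LYP-D3(BJ)/def2-SVP, 19.2 kcal/mol at B3LYP-D3(BJ)/6-31G(d), 26.5 kcal/mol at ωB97X-D/def2-TZVP and 24.2 kcal/mol at ωB97M-V/def2-TZVP. I take the shifts against the geometry's own level one at a time. From B3LYP-D3(BJ)/def2-SVP to B3LYP-D3(BJ)/6-31G(d)//B3LYP-D3(BJ)/def2-SVP the barrier, counted from the separated molecules, falls by 1.3 kcal/mol; both barriers are in electronic energy in the gas phase. From B3LYP-D3(BJ)/def2-SVP to ωB97X-D/def2-TZVP//B3LYP-D3(BJ)/def2-SVP the barrier, counted from the separated molecules, rises by 6.0 kcal/mol; both barriers are in electronic energy in the gas phase.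

Last come the continuum solvents. I take one solvent under two models. At B3LYP-D3(BJ)/def2-SVP, in electronic energy, a conductor-like polarizable continuum model of acetonitrile in place of the gas phase raises the barrier, counted from the separated molecules, by 1.1 kcal/mol. At B3LYP-D3(BJ)/def2-SVP, in electronic energy, the SMD (solvation model based on density) continuum model of acetonitrile in place of the gas phase raises the barrier, counted from the separated molecules, by 1.6 kcal/mol. Then I take the other solvent under the same two models. At B3LYP-D3(BJ)/def2-SVP, in electronic energy, a conductor-like polarizable continuum model of toluene in place of the gas phase moves the barrier, counted from the separated molecules, by 0.6 kcal/mol: the two values count as about the same. At B3LYP-D3(BJ)/def2-SVP, in electronic energy, the SMD (solvation model based on density) continuum model of toluene in place of the gas phase raises the barrier, counted from the separated molecules, by 1.5 kcal/mol.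

Where does the step lead? The path ends with a reaction energy that comes to -5.3 kcal/mol between the minima at the two ends of the path, in electronic energy at ωB97M-V/def2-TZVP//B3LYP-D3(BJ)/def2-SVP in the gas phase. I also note a reaction energy that comes to -1.5 kcal/mol between the minima at the two ends of the path, in electronic energy at B3LYP-D3(BJ)/def2-SVP in the gas phase.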